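`C/[N:7]=[C:9](\c1ccoc1)[O:8][c:2]1ccccc1>>C[N:7]([C:9](c1ccoc1)=[O:8])[c:2]1ccccc1`

`C/[N:7]=[C:9](\c1ccc(C#N)cc1)[O:8][c:2]1ccccc1>>C[N:7]([C:9](c1ccc(C#N)cc1)=[O:8])[c:2]1ccccc1`

One class holds both reactions shown: taken from left to right as drawn, either one is a Chapman rearrangement.

One group separates the 3-furyl member from the 4-cyanophenyl member: the ring substituent on C9. In the 3-furyl member this substituent is a furan ring, and in the 4-cyanophenyl member it is a benzene ring bearing a cyano group. The left-hand side of each reaction is one molecule, in which N7 carries a methyl group and is double-bonded to C9, while C9 is bonded to O8, and O8 is bonded to C2 of a phenyl ring. The right-hand side is again one molecule, with the methyl group and the phenyl ring both on N7. In both reactions C2-N7 is the new bond, and C2-O8 is lost. O8-C9 rises to a double bond, and C9-N7 drops to a single bond. The changed group sits on C9 on each side, so it stands directly on an atom whose bonds change. C2 stands two bonds from C9, through O8 on the left-hand side and through N7 on the right-hand side. Within the changed group, the cyano group of the 4-cyanophenyl member stands on the ring carbon opposite the one bonded to C9. The ring oxygen of the 3-furyl member stands two bonds from the ring carbon bonded to C9.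

The reaction energies compared come from the single level B3LYP-D3(BJ)/def2-SVP, for the gas phase; one definition serves both members: right-hand side less left-hand side, taken between the reactant and the product, each at its lowest located minimum; the four numbers rest on the structures optimised at B3LYP-D3(BJ)/def2-SVP, on which the harmonic frequencies are computed at the same level; a difference of 1.0 kcal/mol or less is too close to call; above that, the lower reaction energy is the more negative or less positive one; free energy is meant at 298.15 K, with each molecule as an ideal gas at 1 atm.

For the reaction energy in electronic energy the calculation returns -21.7 kcal/mol for the 3-furyl member and -22.6 kcal/mol for the 4-cyanophenyl member; neither is named as the lower, since 0.9 kcal/mol is too close to call.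

In free energy, -20.6 kcal/mol is computed as the reaction energy of the 3-furyl member, -22.3 kcal/mol as that of the 4-cyanophenyl member; the two differ by 1.7 kcal/mol, with the 4-cyanophenyl member the lower.

Run the 4-cyanophenyl member's reaction forwards and the 3-furyl member's backwards, on paper: the energy of that exchange is the 4-cyanophenyl member's reaction energy less the 3-furyl member's.

On going from electronic energy to free energy the reaction energy of the 3-furyl member shifts by +1.1 kcal/mol, the one of the 4-cyanophenyl member by +0.3 kcal/mol; the difference between the two changes by 0.8 kcal/mol, from -0.9 kcal/mol to -1.7 kcal/mol.

In this class, where 178 pairs of 132 reactions are counted, by size, reaction energies shift by 1.0 kcal/mol in the median and differences change by 0.5 kcal/mol; eight in ten differences change by no more than 0.9 kcal/mol; of 67 pairs with a lower member in electronic energy, that member is still the lower in free energy in 55, the other one in none, and the call is too close in 12; the pairs counted for the class include this pair.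

For a pair of the class that was not counted, no correction is applied: the difference in electronic energy is taken over in free energy, and eight times out of ten that misses by 0.9 kcal/mol or less; the lower member stays the lower in 55 of 67 pairs that can be ranked; one reaction energy alone shifts by 1.0 kcal/mol in the median, at least double the 0.5 kcal/mol of a difference; the 0.9 kcal/mol reflects how the differences scatter, not how accurate the harmonic treatment is.

In this pair the difference changes by 0.8 kcal/mol, within the rule's 0.9 kcal/mol; the call is too close in electronic energy; in free energy the lower reaction energy belongs to the 4-cyanophenyl member.

How often such an estimate holds was counted on some computed cases of the class; for further cases it may hold less often.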